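A: Start with what the forecaster had in hand: the two drawn structures, the list of bonds that change, the method and the medium. It had no energy, no length and no bond order.

B: And the structures themselves?

A: The reactant is `C=[C:6]=[CH:5][C:7](=O)[C@@H:9](C)O`. C7 is a ketone carbon. On one side it carries C9, which bears a hydroxyl group and a methyl group. On the other side it carries C5, and C5 is joined to C6, the middle carbon of an allene. The product is `C=[C:6]([CH:5]=[C:7]=O)[C@@H:9](C)O`.

B: So C9 moves from one carbon to another.

A: Yes. C9-C7 breaks and C9-C6 forms. C9 passes over C5 on its way. C7 ends as the carbonyl carbon of a ketene, and C6 keeps its terminal methylene group. The reacting atoms C9, C7, C5 and C6 make a ring of four atoms at the transition state.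

B: How did the forecaster get from there to a barrier?

A: The forecaster reasoned that a saturated carbon shifting between two ends one atom apart should be intrinsically difficult. It expected poor orbital alignment and a costly small cyclic array. The forecaster thought that the oxygen on C9 could take up some positive charge as the old bond stretches. It also thought that the carbonyl oxygen could accept negative charge. The forecaster concluded that this help would reduce the cost somewhat and could not remove it.

B: And the look of the transition state?

A: The forecaster judged that turning a ketone into a ketene would be costly, and it thought that trading the allene for a conjugated diene would recover only part of that. It expected the product to lie above the reactant, so it expected a late transition state. The forecaster pictured the forming bond as fairly developed, and it guessed that the breaking bond would be the slightly longer of the two.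

B: Then the geometry. Where does each bond start and finish?

A: The optimised minima have C9-C7 measuring 1.53 Å at the reactant end of the path and C9-C6 measuring 1.52 Å at the product end of the path.

B: And the new bond at the saddle point?

A: There the structure shows C9-C6 measuring 2.27 Å at the transition state. On that distance, the forecast of 2.10 Å for C9-C6 was 0.17 Å too short.

B: The old bond?

A: The same structure has C9-C7 measuring 2.15 Å. The forecast of 2.25 Å for C9-C7 was 0.10 Å too long, which counts as a hit. But the guess that the breaking bond would be the longer of the two does not hold.

B: Lengths are one gauge. What do the bond orders say, and how are they defined?

A: A word on definitions: by bond order is meant the Wiberg bond order in the IAO basis, by charge the IAO charge, at B3LYP-D3(BJ)/def2-SVP. The two partial bonds show a C9-C6 bond order of 0.32 at the transition state and a C9-C7 bond order of 0.37.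

B: And the two bonds of the backbone, C7-C5 and C5-C6?

A: The calculation finds a C7-C5 bond order of 1.38 and a C5-C6 bond order of 1.39.

B: How far along its change is each of the bonds to C9?

A: C9-C6 stands at 33% of its change in bond order, and C9-C7 stands at 62% of its change in bond order. As a single figure, on average the two forming and breaking bonds stand at 47% of their change in bond order.

B: Is there any intermediate on the way?

A: The path has a single stage.

B: That brings us to where the transition state sits on the path.

A: The blind forecast that the transition state would be late does not hold: the transition state is central.

B: Now the energies. What is the convention?

A: For every energy here, barriers are counted from the minimum at the reactant end of the path; unless something else is named they are given in electronic energy, in the gas phase, at M06-2X/def2-TZVP//B3LYP-D3(BJ)/def2-SVP. Between the two ends the computed result is a -7.4 kcal/mol reaction energy in electronic energy between the minima at the two ends of the path at M06-2X/def2-TZVP//B3LYP-D3(BJ)/def2-SVP in the gas phase. The guess that the product would lie above the reactant does not hold at this level.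

B: And how high is the climb?

A: The shift of C9 has a barrier of 76.0 kcal/mol in electronic energy above the minimum at the reactant end of the path at M06-2X/def2-TZVP//B3LYP-D3(BJ)/def2-SVP in the gas phase. As to that height, the blind forecast of 45.0 kcal/mol for the barrier in electronic energy above the minimum at the reactant end of the path at M06-2X/def2-TZVP//B3LYP-D3(BJ)/def2-SVP in the gas phase was 31.0 kcal/mol too low.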